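`C/[N:2]=[C:8](C)/[C:6](C)=[C:1](\N)O`

Methyl groups sit on N2, C8 and C6, and C1 carries an amino group and a hydroxyl group, in the reaction `C/[N:2]=[C:8](C)/[C:6](C)=[C:1](\N)O>>C[N:2]1[C:8](C)=[C:6](C)[C:1]1(N)O`. On the left these four atoms form an open chain: N2 is doubly bonded to C8, C8 is singly bonded to C6, and C6 is doubly bonded to C1. N2 and C1 are the two ends of that chain. Each of the four atoms bears at least one group, and no hydrogen sits directly on any of them.

On the right the two ends are joined. C1-N2 forms, and this new bond closes a ring of four atoms: N2, C8, C6 and C1. It is the one bond that forms, and none breaks. The other three bonds of the chain change their order: C1-C6 drops to a single bond, C8-N2 drops to a single bond, and C8-C6 rises to a double bond. In the ring as drawn, C1 has four single bonds, N2 has three, and the one double bond of the ring lies between C8 and C6. What remains open is how the path runs from the left side to the right.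

The distance to look at is the one between C1 and N2. Where do these two atoms stand on the climb, and at what energy? Unless something else is named, an energy here is an electronic energy at B3LYP-D3(BJ)/def2-SVP in the gas phase, and a barrier is counted from the minimum at the reactant end of the path. By bond order is meant the Wiberg bond order in the IAO basis, by charge the IAO charge. At 25% of the stretch of the path in which the bonds change the electronic energy at B3LYP-D3(BJ)/def2-SVP in the gas phase is 37.4 kcal/mol above the minimum at the reactant end of the path, with C1-N2 at 2.32 Å (bond order 0.18).

Where on that stretch does the transition state lie? The transition state lies at 46% of the stretch of the path in which the bonds change, and judged by how far the bond changes have come, the transition state is early.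

How high is that saddle point? The climb comes out as a barrier of 38.9 kcal/mol in electronic energy above the minimum at the reactant end of the path at B3LYP-D3(BJ)/def2-SVP in the gas phase. Beside it stands a barrier of 37.2 kcal/mol in electronic energy above the minimum at the reactant end of the path at ωB97M-V/def2-TZVP//B3LYP-D3(BJ)/def2-SVP in the gas phase.

In how many stages do the four bonds named above change? Along the path the bonds change in one stage.

At what point has the new bond gone through the middle of its change? C1-N2 is half changed at 59% of the stretch of the path in which the bonds change.

The next place to look is again the distance between C1 and N2, with its bond order beside it. At 77% of the stretch of the path in which the bonds change the electronic energy at B3LYP-D3(BJ)/def2-SVP in the gas phase is 34.1 kcal/mol above the minimum at the reactant end of the path, with C1-N2 at 1.80 Å (bond order 0.65). The point at 77% of that stretch is not the path's end: its energy stands 10.0 kcal/mol above the minimum at the product end of the path. The calculation gives a reaction energy of 24.1 kcal/mol in electronic energy between the minima at the two ends of the path at B3LYP-D3(BJ)/def2-SVP in the gas phase.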